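How high is the barrier of `c1c(cccc1)C[N:2](C)Cc1ccccc1C(C)=O.C[CH2:1][Br:6]>>CC(=O)c1ccccc1C[N@+:2](C)(Cc1ccccc1)[CH2:1]C.[Br-:6]`, and how long are the two changing bonds at the transition state? The forecaster saw the structures, the bonds that change and what was asked; it saw no number of the calculation. On the left stands a tertiary amine: N2 carries a methyl group and two benzylic arms, and one of these arms has an acetyl group ortho on its ring. C1 of the bromoethane carries Br6 and a methyl group. N2-C1 forms and C1-Br6 breaks. As drawn, the step is an SN2 attack on an alkyl halide by a tertiary amine.

The forecaster reasoned that separating charge would be costly, and it pictured a late transition state. C1-Br6 should be stretched well beyond its normal length there, and N2-C1 should be fairly advanced. The methyl group on C1 and the two arms on N2 should raise the barrier and keep the forming bond slightly long. Against this, the forecaster argued that the amine would be a strong nucleophile and bromide a good leaving group. The aromatic rings might also help to carry the growing positive charge. The acetyl group was thought to have only a small effect on N2, though its carbonyl oxygen might offer slight relief. The forecaster concluded that these effects would balance at one value for the barrier.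

Now the barrier. A neural network potential named OrbMol v2 gave structures and energies. Counting starts at the two partners' complex, with gas-phase electronic energy, unless noted. The step has a barrier of 29.6 kcal/mol; the blind forecast of 22.0 kcal/mol for the barrier came out 7.6 kcal/mol too low. One initial conformer underlies the barrier.

How far have the two bonds changed at the transition state? The charges and the Wiberg bond orders come from GFN2-xTB. The computed structure has a bond order of 0.30 for N2-C1 at the saddle and a bond order of 0.57 for C1-Br6. By these bond orders, the transition state lies earlier than the late one that the forecaster pictured. Turning to the two partners, the substrate has given up charge at the saddle point, and the bromoethane has taken up charge at the saddle point.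

Then the lengths. Two reference values frame them: the calculation shows C1-Br6 at 1.96 Å in the path's first minimum and N2-C1 at 1.51 Å at the product end. The optimised structure shows an N2-C1 separation of 2.08 Å in the transition state, and the forecast of 2.08 Å for N2-C1 was right to the printed digit. On the leaving side it has C1-Br6 of length 2.48 Å in the transition structure; the guess of 2.55 Å for C1-Br6 ended up 0.07 Å too long. The potential imitates ωB97M-V/def2-TZVPD.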